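What the forecaster could see was the reaction as drawn, `C[S@:5](=O)Cc1ccccc1.C[C:7](=[O:6])[O:8][OH:2]>>C[S@:5](=O)(Cc1ccccc1)=[O:2].C[C:7]([OH:6])=[O:8]`, together with the bonds that change, the level, the medium and the question asked; no number from the calculation was in view. As drawn, from left to right, this step is an oxidation of a sulfoxide to a sulfone by a peracid. Partner A is `C[S@:5](=O)Cc1ccccc1`, which bears S5, and partner B is `C[C:7](=[O:6])[O:8][OH:2]`, which bears O2, H2, O6, C7 and O8. As drawn, S5 carries a methyl group, a benzyl group and one oxygen. O2 is the outer oxygen of the peroxide unit and bears H2, O8 is the inner peroxide oxygen, and O6 is the carbonyl oxygen on C7. Two bonds form and two break: S5-O2 and H2-O6 form, while O2-H2 and O2-O8 break.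

The forecaster reasoned that the sulfur lone pair would attack O2 as the peroxide bond stretched. It pictured H2 passing to O6 in the same event, so that the leaving fragment would depart as a neutral acid. The forecaster thought that the oxygen already on sulfur would make S5 a weaker nucleophile. It expected the methyl and benzyl groups to compensate only in part. The forecaster argued that the acetyl group and its carbonyl oxygen would lower the cost of breaking the peroxide bond. The forecaster concluded that the barrier above the complex should be set by the balance of these effects. The forecaster expected S5-O2 to be substantially formed yet still long at the saddle point, given the large sulfur atom. The forecaster assumed that the proton would lag slightly behind the heavy atoms and pictured H2 between the two oxygens. The forecaster judged that the transition state would be central, with bond formation and proton motion about equally advanced.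

The optimised saddle point carries a single imaginary frequency of 350i cm-1. Its geometry is the place to start, beginning with the contact between sulfur and the transferred oxygen, where the structure has an S5-O2 distance of 2.13 Å at the transition state. The forecast of 1.90 Å for S5-O2 is 0.23 Å shorter than the calculated value. The far end of the path has an S5-O2 distance of 1.48 Å at the product end of the path. The hydrogen is the next matter, and the calculation places an H2-O6 distance of 1.69 Å at the transition state. The forecast of 1.35 Å for H2-O6 is 0.34 Å shorter than the calculated value. Its partner on the other side is O2, and H2-O6 at the transition state, 1.69 Å, is longer than O2-H2, 1.00 Å. For the peroxide bond the path runs from an O2-O8 distance of 1.43 Å at the reactant end of the path to an O2-O8 distance of 1.80 Å at the transition state.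

How high does this structure lie? What follows is electronic energy at ωB97M-V/def2-TZVP on geometries from B3LYP-D3(BJ)/def2-SVP in the gas phase wherever nothing else is named, with each barrier counted from the complex of the two partners. The calculation arrives at a barrier in electronic energy above the complex of the two partners at ωB97M-V/def2-TZVP//B3LYP-D3(BJ)/def2-SVP in the gas phase that comes to 22.2 kcal/mol. The blind forecast of 20.0 kcal/mol for the barrier in electronic energy above the complex of the two partners at ωB97M-V/def2-TZVP//B3LYP-D3(BJ)/def2-SVP in the gas phase lies 2.2 kcal/mol under the calculated value. Past the saddle point comes a reaction energy in electronic energy between the minima at the two ends of the path at ωB97M-V/def2-TZVP//B3LYP-D3(BJ)/def2-SVP in the gas phase that comes to -79.1 kcal/mol. What does each partner pay to reach its shape at the saddle point? The electronic distortion energy of partner A at B3LYP-D3(BJ)/def2-SVP in the gas phase, 3.0 kcal/mol, is smaller than that of partner B, 22.9 kcal/mol. The same analysis returns an electronic interaction energy of -20.7 kcal/mol between the two distorted partners at the transition state at B3LYP-D3(BJ)/def2-SVP in the gas phase. For the frontier orbitals, the gap from the HOMO of partner B to the LUMO of partner A at B3LYP-D3(BJ)/def2-SVP, 6.9 eV, is larger than the gap from the HOMO of partner A to the LUMO of partner B at B3LYP-D3(BJ)/def2-SVP, 5.7 eV.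

What remains is the question of how far the bonds have come at this point. By bond order is meant the Wiberg bond order in the IAO basis, by charge the IAO charge, at B3LYP-D3(BJ)/def2-SVP. Among the charges, partner A has given up 0.40 e of charge at the transition state. On the sulfur atom the calculation places a charge of 1.04 e on S5 at the reactant end of the path and a charge of 1.28 e on S5 at the transition state. Turning to the bond orders at O2, the bond order of O2-O8 at the transition state, 0.52, is smaller than that of O2-H2, 0.73. Progress along the heavy-atom bonds reads as follows: O2-O8 stands at 47% of its change in bond order at the transition state, and S5-O2 stands at 30% of its change in bond order. On the hydrogen's side, H2-O6 stands at 9% of its change in bond order, and O2-H2 stands at 6% of its change in bond order. Proton motion thus lags further behind S5-O2 formation than in the blind forecast, which had the two about equally advanced. Along the path the bonds change in one stage. In sequence, along the path S5-O2 lags behind O2-O8, and along the path H2-O6 and O2-H2 change together. For the motion at the saddle point, O2-O8 makes up 53% of the stretching of the four forming and breaking bonds in the imaginary mode, and S5-O2 makes up 45% of the stretching of the four forming and breaking bonds in the imaginary mode. The four forming and breaking bonds have made 23% of their change in bond order on average at the transition state. The blind forecast that the transition state would be central does not hold: the transition state is early.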